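`C=[CH:8][CH:9](C(C)O[CH:2]=[O:1])[OH:6]`

Let us start, as you always can, with the bonds. Two bonds have to be made: C2-C8 forms and O1-H6 forms. Two bonds have to go: C9-C8 breaks and O6-H6 breaks. Alongside these, C9-O6 rises to a double bond and C2-O1 drops to a single bond.

Now look at the molecule that has to do all this, `C=[CH:8][CH:9](C(C)O[CH:2]=[O:1])[OH:6]`. Where do the reacting atoms sit? C9 carries the hydroxyl group, O6 with H6, and it also carries the vinyl group through C8. C2 is the carbon of the formate group, doubly bonded to O1. What leaves C9? The vinyl group, and it arrives at C2. What leaves O6? The hydrogen H6, and it arrives at O1. You end with `C=[CH:8][CH:2](OC(C)[CH:9]=[O:6])[OH:1]`, in which C9 has become an aldehyde carbon and C2 bears the new hydroxyl group and the vinyl group.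

How do these six atoms meet at the saddle point? The reacting atoms form a ring of six atoms there. The saddle point and the minima on both sides of it were optimised at B3LYP-D3(BJ)/def2-SVP, and every further level is a single point on those structures.

Two questions are open for you. How high is the barrier of this step? And how does the number differ when another level evaluates the same structures?

Before any energy, the convention: what follows is electronic energy at B3LYP-D3(BJ)/def2-SVP in the gas phase wherever nothing else is named, with each barrier counted from the minimum at the reactant end of the path.

For the barriers, taking the levels in turn, with the saddle point and the minima on both sides kept as optimised at B3LYP-D3(BJ)/def2-SVP, the barrier in electronic energy above the minimum at the reactant end of the path in the gas phase comes to 62.2 kcal/mol at B3LYP-D3(BJ)/def2-SVP, 62.3 kcal/mol at B3LYP/def2-SVP and 65.7 kcal/mol at ωB97M-V/def2-TZVP.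

What about the energy between the two ends of the path? The geometry's own level yields an 18.4 kcal/mol reaction energy in electronic energy between the minima at the two ends of the path at B3LYP-D3(BJ)/def2-SVP in the gas phase. Leaving out the dispersion term, you get a 17.6 kcal/mol reaction energy in electronic energy between the minima at the two ends of the path at B3LYP/def2-SVP//B3LYP-D3(BJ)/def2-SVP in the gas phase. The third level returns a 17.3 kcal/mol reaction energy in electronic energy between the minima at the two ends of the path at ωB97M-V/def2-TZVP//B3LYP-D3(BJ)/def2-SVP in the gas phase.

Now the shifts of the barrier against the geometry's own level, in the same order. What does the dispersion term do? In the calculation, at B3LYP-D3(BJ)/def2-SVP, in electronic energy, the D3(BJ) dispersion term moves the barrier, counted from the minimum at the reactant end of the path, by 0.1 kcal/mol, which counts as about the same. And the third level? Here, set against B3LYP-D3(BJ)/def2-SVP, ωB97M-V/def2-TZVP//B3LYP-D3(BJ)/def2-SVP raises the barrier, counted from the minimum at the reactant end of the path, by 3.6 kcal/mol, both in electronic energy in the gas phase.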